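`O=C1[NH:1][C@H]([C:4](Cc2ccc(Br)cc2)=[O:7])Cc2cncn21.[RuH:3]<-1<-2<-3<-4<-5<-6(<-[cH]7[cH]5[cH]4[cH]3[cH]1[cH]72)[N:8](S(=O)(C)=O)CC[NH2:6]6`

Begin with what stays the same on both sides: the imidazole fused to a six-membered cyclic urea, the bromobenzyl group on C4, and the ethylene bridge between N6 and N8. Now look at the step, a ketone meeting a ruthenium hydride.

`O=C1[NH:1][C@H]([C:4](Cc2ccc(Br)cc2)=[O:7])Cc2cncn21.[RuH:3]<-1<-2<-3<-4<-5<-6(<-[cH]7[cH]5[cH]4[cH]3[cH]1[cH]72)[N:8](S(=O)(C)=O)CC[NH2:6]6>>O=C1[NH:1][C@H]([C@@H:4](Cc2ccc(Br)cc2)[OH:7])Cc2cncn21.[Ru:3]1<-2<-3<-4<-5<-6([N:8](CC[NH:6]1)S(=O)(C)=O)<-[cH]1[cH]2[cH]6[cH]5[cH]3[cH]14`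

A neural network potential named OrbMol v2 yielded both energies and geometries. An arrow shows a ligand atom that lends electrons to the metal, and neighbouring carbons with arrows are held side-on as one unit. At the start Ru3 carries benzene and a mesylated ethylenediamine. H3 sits on Ru3 as a hydride, and H6 sits on N6, which carries a second hydrogen that stays in place. C4 and O7 make up the ketone, and C4 is bonded to the bromobenzyl group and to a carbon of the urea ring. The two drawn molecules form a single complex at the start and at the end.

Which atoms move? In the drawing C4-H3 and O7-H6 form, and Ru3-H3 and N6-H6 break. The change drawn is a transfer of two hydrogens, one from ruthenium and one from nitrogen, to a carbonyl group. Does the drawing tell you whether both hydrogens travel in one stride? A stop on the way, at an ion pair in which only the hydride has moved, is not ruled out by this method, and it would mean a second saddle point. This is one step of the cycle, from a complex taken as already formed.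

What about H1 on the urea nitrogen and N8 under its methanesulfonyl group? In the first minimum the contact H1···N8 is 2.0 Å, at the saddle point 2.0 Å, in the second minimum 2.6 Å.

What does the top of the climb look like? At the transition state the hydride lies nearer to carbon than to the metal but still bridges both, and the proton is on the move. C4-H3 is 1.19 Å in the transition state, and Ru3-H3 is 2.01 Å in the transition structure. At the saddle point N6-H6 comes to 1.16 Å, and O7-H6 is 1.34 Å at the transition state. At the saddle point the angle Ru3-H3-C4 comes to 149°, and the angle N6-H6-O7 is 168° in the transition state. O7-C4 is 1.33 Å at the transition state, and at the transition state Ru3-N6 comes to 2.08 Å. Bond lengths at the start and the end are left out, as too few were checked.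

Now for the energies. OrbMol v2 aims to copy ωB97M-V/def2-TZVPD; a small network trained at this level on like steps corrected the electronic energies. Zero-point energy is left out of the electronic energies, and a hydrogen moves in this step. The scale is gas-phase electronic energy, from the first minimum. The step costs you an 11.2 kcal/mol barrier. The barrier starts from one conformer and arrangement of the partners, and a lower one may exist. What do you hold at the end? The second minimum sits 1.9 kcal/mol above the first, and you are left with a barrier that comes to 9.3 kcal/mol for the way back.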